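The ring of atoms in which the bonds change holds five atoms at the exo saddle point of `CC[N-:6]/[N+:2](C)=[N:9]/C.C1[CH:3]=[CH:1]1>>CC[N:6]1[N:2](C)[N:9](C)[C@@H:3]2C[C@H:1]12`: N6, N2 and N9 from one molecule, C3 and C1 from the other. The step drawn here, read from left to right, is a 1,3-dipolar cycloaddition of an azimine to an alkene. The azimine `CC[N-:6]/[N+:2](C)=[N:9]/C` is an open chain of three nitrogens. N6 carries the formal negative charge and an ethyl group, N2 carries the formal positive charge and a methyl group, and N9, double-bonded to N2, carries a methyl group. The alkene `[CH:1]1=[CH:3]C1` is a ring of three carbons: C3 and C1 share the double bond, each bears one hydrogen, and a methylene group links them. Two bonds form, N9-C3 and N6-C1, and they close a new ring made of the three nitrogens and the two alkene carbons. C3-C1 drops to a single bond, and N9-N2 drops to a single bond. In the product `CC[N:6]1[C@H:1]2C[C@H:3]2[N:9](C)[N:2]1C`, each nitrogen has three single bonds and no formal charge, and C3 and C1 each now bear one nitrogen. B3LYP-D3(BJ)/def2-SVP, gas phase, for energies, geometries and harmonic frequencies alike; in this class two molecules meet at the saddle point, and both barriers count from the separated molecules. The zero-point energy is the vibrational energy left at absolute zero; the saddle point's share less the starting point's is added to the electronic barrier. +1.6 kcal/mol: that is the correction of this step, whose barrier is 7.7 kcal/mol in electronic energy and 9.3 kcal/mol with zero-point energy. In the 198 steps counted for this class the median correction is +1.6 kcal/mol, four in five from +1.2 kcal/mol to +2.0 kcal/mol; this step's correction lies inside that range. On a further step of the class add 1.6 kcal/mol to the electronic barrier and keep a margin of 0.4 kcal/mol: that held in at least four of five counted steps. On this step the rule predicts 9.3 kcal/mol, the calculation finds 9.3 kcal/mol, 0.0 kcal/mol away, inside the margin.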